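Which groups sit on the atoms that react? The reaction as drawn is `C[C:8]#[N+:5][CH2-:9].COc1cccc([C:1]#[C:4]C)c1>>COc1cccc([C:1]2=[C:4](C)[C:8](C)=[N:5][CH2:9]2)c1`. The step drawn here, read from left to right, is a 1,3-dipolar cycloaddition of a nitrile ylide to an alkyne.

In the ylide, C8 carries a methyl group and is triply bonded to N5, which bears a positive formal charge. N5 is also joined to C9, a methylene carbon with a negative formal charge. In the alkyne, C4 carries a methyl group and C1 carries a phenyl ring, which has a methoxy group meta to the triple bond.

Which atom of the ylide is joined to which atom of the alkyne? Two bonds form. C8-C4 forms between the two carbons that carry methyl groups, and C9-C1 forms between the methylene carbon and the carbon that carries the aryl ring.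

What happens to the two triple bonds? C4-C1 is triple in the alkyne and is drawn double in the product. The carbon-nitrogen triple bond of the ylide is likewise drawn double in the product.

What does the product contain? It is a single molecule with a five-membered ring made up of C1, C4, C8, N5 and C9, and it carries no formal charges.

One level serves throughout, B3LYP-D3(BJ)/def2-SVP, and the energies are electronic; each barrier stands above the separated molecules; the structures are the gas-phase ones throughout, and a solvent model is laid on them in single-point calculations. This step's barrier is 6.8 kcal/mol in the gas phase and 7.5 kcal/mol in a conductor-like polarizable continuum model of toluene; that makes a shift of +0.7 kcal/mol. Taking the 305 counted steps of the class together, the shift of the barrier has +1.0 kcal/mol as its median and +0.6 kcal/mol to +1.4 kcal/mol as the span of eight in ten; this step, itself counted, lies within that span. Should a further step of the class come up, add 1.0 kcal/mol to the value in the gas phase, and the result estimates that step's barrier in the conductor-like model of toluene, plus or minus 0.4 kcal/mol, the farthest that the span runs from its median; the margin speaks of the shift alone and leaves open whether the continuum model is right. On the present step 6.8 kcal/mol plus 1.0 kcal/mol comes out at 7.8 kcal/mol, and the calculation in the conductor-like model of toluene has 7.5 kcal/mol, a distance of 0.3 kcal/mol, inside the margin; without the 1.0 kcal/mol of the rule the gap is 0.7 kcal/mol.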